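`C[Si:8](C)(C)[CH2:9][C:2](C1CC1)=[O:4]`

A trimethylsilyl group on the methylene carbon C9 and a cyclopropyl group on the carbonyl carbon C2 are the two groups that stand beside the reacting atoms in this case: `C[Si:8](C)(C)[CH2:9][C:2](C1CC1)=[O:4]>>C[Si:8](C)(C)[O:4][C:2](C1CC1)=[CH2:9]`. In the reactant, Si8 carries three methyl groups and C9, and C9 joins Si8 to C2, which is doubly bonded to O4. The chain Si8, C9, C2, O4 therefore has silicon at one end and oxygen at the other. In the product the same four atoms are connected differently: Si8 is bonded to O4, O4 to C2, and C2 is doubly bonded to C9, now a methylene end. Reactant and product are isomers, both neutral as drawn, and the product is a silyl enol ether. C9 carries two hydrogens on both sides of the arrow, and no hydrogen changes its place. The three methyl groups stay on Si8, and the cyclopropyl ring stays on C2 with all its bonds as drawn. That ring holds three carbons. C2 has three neighbours on each side, namely O4, C9 and a ring carbon, so its change is one of bond order alone.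

The comparison of the two drawings settles what has to happen. One bond forms and one breaks, both at Si8: the trimethylsilyl group leaves C9 and attaches at O4. In the same step, the link between C9 and C2 turns from single to double, and the link between C2 and O4 turns from double to single. C9 and O4 are both bonded to C2 and to each other in neither structure, so silicon changes partner across the C2 centre. How high is the saddle point between these two minima?

No structure was relaxed in a solvent: each number there rests on single points at the gas-phase geometries and is set against the gas phase; energies are electronic, at B3LYP-D3(BJ)/def2-SVP, the barrier counted from the minimum at the reactant end of the path; 0.5 kcal/mol or less counts as about the same. For the passage of Si8 from C9 to O4, the calculation gives a barrier of 34.1 kcal/mol in the gas phase. For acetonitrile, the conductor-like model raises the barrier by 1.8 kcal/mol; SMD raises it by 1.4 kcal/mol. For toluene, the conductor-like model raises the barrier by 1.0 kcal/mol; SMD raises it by 0.7 kcal/mol. Of the two solvents in the conductor-like model, acetonitrile gives the higher barrier, by 0.8 kcal/mol. By charge is meant the IAO charge. The labelled atoms are the silicon Si8, the methylene carbon C9, the carbonyl carbon C2 and the oxygen O4: Si8-O4 forms, Si8-C9 breaks, C9-C2 rises to a double bond and C2-O4 drops to a single bond. At the transition state the labelled atoms bear about as much charge, signs aside, as at the reactant end of the path. Of every 100 steps computed alike whose labelled atoms bear about as much charge, signs aside, at the transition state, acetonitrile in the conductor-like model lowers the barrier in 51, leaves it about the same in 33 and raises it in 16: this step is one of the 16 with the higher barrier; in SMD acetonitrile raises this step's barrier.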